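`C[C@:9]1(c2cccc(C#N)c2)[CH2:7][C:6](=O)[O:8]1`

A methyl group and a phenyl ring with a cyano group at its meta position sit on C9, and a carbonyl oxygen sits on C6, in the reaction as drawn: `C[C@:9]1(c2cccc(C#N)c2)[CH2:7][C:6](=O)[O:8]1>>C[C:9](c1cccc(C#N)c1)=[CH2:7].O=[C:6]=[O:8]`. As drawn, from left to right, this step is a loss of carbon dioxide from a beta-lactone ([2+2] cycloreversion to an alkene).

What is the reactant? Its ring is four-membered and holds three carbon atoms and one oxygen atom. Read around the ring, C9 is bonded to O8, O8 to C6, C6 to C7, and C7 back to C9.

What does each ring atom bear? C9 has no hydrogen: its four bonds run to the methyl group, the phenyl ring, O8 and C7, and it is a stereocentre as drawn. C7 is a methylene group between C9 and C6. C6 is the carbonyl carbon, bonded to its carbonyl oxygen, to O8 and to C7. O8 is bonded to C6 and C9 alone.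

Where does the cyano group stand? It sits on the phenyl ring, and that ring's one link to the reacting atoms is its bond to C9.

Which bonds change? C7-C6 breaks and C9-O8 breaks. The other two ring bonds remain: C7-C9 rises to a double bond, and O8-C6 rises to a double bond. As drawn, no pair of atoms unbonded on the left is bonded on the right, and C7 keeps both its hydrogen atoms.

What comes out? One molecule gives two. In the alkene, C9 bears the methyl group and the phenyl ring and is no stereocentre, and C7 is a terminal methylene. Carbon dioxide holds C6 between O8 and the former carbonyl oxygen.

Both barriers count from the reactant at its lowest located minimum, at B3LYP-D3(BJ)/def2-SVP in the gas phase, with geometries and harmonic frequencies of that level; in this class one molecule passes through the saddle point. Vibrations keep half a quantum each even at absolute zero: the zero-point energy; its change on the way to the saddle point goes into the barrier. In electronic energy 32.4 kcal/mol, with zero-point energy 30.3 kcal/mol: this reaction's correction comes to -2.1 kcal/mol. In the 170 reactions counted for this class the median correction is -2.4 kcal/mol, four in five from -2.8 kcal/mol to -2.0 kcal/mol. Taking 2.4 kcal/mol off the electronic barrier of each of these reactions gave the one with zero-point energy to within 0.4 kcal/mol in at least four cases in five: the margin to keep. What the median correction gives here, 30.0 kcal/mol, misses the computed 30.3 kcal/mol by 0.3 kcal/mol: inside the margin.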